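Groups at the reacting atoms, read off the drawing: `COc1ccc([C:6]2=[CH:4][CH2:7][C:2](=[O:5])[C@@H:1]2C)cc1>>COc1ccc(/[C:6]([CH:4]=[CH2:7])=[CH:1]\C)cc1.[C-:2]#[O+:5]`. The step drawn here, read from left to right, is a cheletropic loss of carbon monoxide from a cyclic ketone to a diene. The reactant is a five-membered ring ketone, and its carbonyl carbon C2 has a ring carbon on each side. On one side stands C1, a stereocentre as drawn, carrying a methyl group and one hydrogen. On the other side stands C7, a methylene carbon. C1 is also bonded to C6, which bears a para-methoxyphenyl group, and C7 is also bonded to C4, a ring carbon with one hydrogen. C6 and C4 share the one carbon-carbon double bond of the ring. Note for later: two bonds break, C7-C2 and C1-C2. C2 leaves with O5 as carbon monoxide, drawn with a triple bond, a formal minus on C2 and a formal plus on O5; in the ketone, C2-O5 is drawn double. C1, C6, C4 and C7 make up the open chain of the diene. C4-C6 drops to a single bond. C7-C4 rises to a double bond, with C7 as the methylene end of the diene. C6-C1 rises to a double bond too, and C1 is now an alkene carbon with its methyl group and one hydrogen. As its zero a barrier has the reactant at its lowest located minimum; every structure stays as optimised in the gas phase; a solvent model changes the energy alone; one level serves throughout, B3LYP-D3(BJ)/def2-SVP, and the energies are electronic. In a conductor-like polarizable continuum model of acetonitrile this step's barrier is 55.9 kcal/mol; in the SMD (solvation model based on density) continuum model of acetonitrile it is 57.3 kcal/mol; the shift with the change of model is +1.4 kcal/mol. Taking the 453 counted steps of the class together, this change of model moves the barrier by +1.3 kcal/mol in the median; +1.0 kcal/mol to +2.1 kcal/mol covers eight of ten steps; this step, itself counted, lies within that span. Where a further step of this class comes in, add 1.3 kcal/mol to the value in the conductor-like model of acetonitrile, and the result estimates that step's barrier in the SMD model of acetonitrile; the margin that goes with the estimate is 0.8 kcal/mol, the span's greatest distance from the median; no error of a continuum model is in that margin, only the spread of the shift; with 0.8 kcal/mol of margin on 1.3 kcal/mol, eight cases of ten share the sign of the shift, while its size runs from +1.0 kcal/mol to +2.1 kcal/mol. For the step at hand, 55.9 kcal/mol plus 1.3 kcal/mol gives 57.2 kcal/mol; in the SMD model of acetonitrile the calculation finds 57.3 kcal/mol; the two lie 0.1 kcal/mol apart, inside the margin; without the 1.3 kcal/mol of the rule the gap is 1.4 kcal/mol.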